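Question: which bonds change in `C1C[C:3](=[O+:7][O-:6])C1.COC(=O)CC[NH2:8]>>COC(=O)CC[NH:8][C:3]1([O:7][OH:6])CCC1`, and what does the calculation give for this step and for a further one of its class?

As drawn, from left to right, this step is an addition of an N-H bond across a carbonyl oxide.

C3 is a ring carbon: two methylene groups flank it, and it carries a double bond to O7, which bears a formal positive charge and is bonded to O6, the terminal oxygen with a formal negative charge. This molecule is `[O-:6][O+:7]=[C:3]1CCC1`, the carbonyl oxide of cyclobutanone, and its ring has four carbon atoms. The other reactant, `COC(=O)CC[NH2:8]`, has N8 as an amino nitrogen with two hydrogens, H8 among them, and a chain of two methylene groups that ends in a methyl ester. The product `COC(=O)CC[NH:8][C:3]1([O:7][OH:6])CCC1` is one molecule, a cyclobutane with N8 and a hydroperoxy group on C3, where O7 is bonded to C3 and the former H8 to O6. C3-N8 forms and O6-H8 forms, two new bonds; N8-H8 breaks, and C3-O7 drops to a single bond. The formal charges on O7 and O6 are gone. N8 now carries one hydrogen, and C3 has four single bonds, to N8, to O7 and to the two ring methylene carbons.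

The energies are electronic, in the gas phase; the geometries come from B3LYP-D3(BJ)/def2-SVP and stay the same at both levels; by reaction energy is meant the difference between the separate, relaxed molecules of the two sides. For this step the calculation gives a reaction energy of -47.5 kcal/mol at B3LYP/def2-SVP and of -56.0 kcal/mol at B3LYP-D3(BJ)/def2-SVP; the shift is -8.5 kcal/mol. Among the 41 steps counted for this class, the same change of level shifts the reaction energy by -6.8 kcal/mol in the median, by -8.6 kcal/mol to -5.0 kcal/mol in eight of ten; among those counted, this step lies inside that span. For a further step in this class, the class's rule gives that step's reaction energy at B3LYP-D3(BJ)/def2-SVP as the one at B3LYP/def2-SVP less 6.8 kcal/mol, give or take 1.8 kcal/mol (how far that span reaches from its median); the margin is on the shift between the two levels alone, not on how accurate either level is. On this step: -47.5 kcal/mol less 6.8 kcal/mol gives -54.3 kcal/mol; the calculation at B3LYP-D3(BJ)/def2-SVP has -56.0 kcal/mol, 1.7 kcal/mol away, inside the margin; taken over unchanged, the value at B3LYP/def2-SVP would lie 8.5 kcal/mol from the one at B3LYP-D3(BJ)/def2-SVP.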